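Notes to self, starting at the reactant end, where every bond is still as drawn. The two partners are `[OH-:5]` and `[CH3:3][CH2:4][Cl:2]`. The oxygen O5 carries the negative charge. In the chloroethane, C3 holds the hydrogen H3, C3 is joined to C4, and C4 holds the chlorine Cl2. The whole step, with labels, is `[OH-:5].[CH3:3][CH2:4][Cl:2]>>[OH2:5].[CH2:3]=[CH2:4].[Cl-:2]`.

Reading the products off the drawing: H3 ends up on O5 as water, C3 and C4 end up as ethene, and Cl2 leaves as chloride with the negative charge. So O5-H3 forms, H3-C3 breaks and C4-Cl2 breaks. C3-C4 rises to a double bond. The shape of the transition state is anti.

Questions to carry along the path. Where does the transition state lie in the stretch in which the bonds change? How high is it? Does the hydrogen leave C3 and arrive at O5 in one motion, or is there a gap between the two events? Does the path have one stage or several?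

Conventions, so that I do not trip over them later. For the energies: unless something else is named, an energy here is an electronic energy at B3LYP-D3(BJ)/ma-def2-SVP (with p functions on hydrogen) in a conductor-like polarizable continuum model of acetonitrile, and a barrier is counted from the complex of the two partners; the geometries were optimised in that medium too. For the electronic bookkeeping: bond orders are Wiberg bond orders in the IAO basis and charges are IAO charges.

Now walk. The thing to watch on the way up is the position of H3 between C3 and O5, and the distance of Cl2 from C4. In the calculation, at 25% of the stretch of the path in which the bonds change the electronic energy at B3LYP-D3(BJ)/ma-def2-SVP (with p functions on hydrogen) in a conductor-like polarizable continuum model of acetonitrile is 7.6 kcal/mol above the complex of the two partners, with O5-H3 at 1.60 Å (bond order 0.17), H3-C3 at 1.16 Å (0.73), C4-Cl2 at 2.05 Å (0.77).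

Next question is where the top is. On the location, the transition state lies at 34% of the stretch of the path in which the bonds change. Its character is also given: judged by how far the bond changes have come, the transition state is early. The height of the climb comes out as a barrier in electronic energy above the complex of the two partners at B3LYP-D3(BJ)/ma-def2-SVP (with p functions on hydrogen) in a conductor-like polarizable continuum model of acetonitrile that comes to 10.1 kcal/mol. A single-point check on the same geometry yields a barrier in electronic energy above the complex of the two partners at ωB97M-V/def2-TZVP//B3LYP-D3(BJ)/ma-def2-SVP (with p functions on hydrogen) in a conductor-like polarizable continuum model of acetonitrile that comes to 12.8 kcal/mol.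

At the top I want to know how the hydrogen transfer is shared between its two bonds. There, H3-C3 and O5-H3 are about equally far along at the transition state. The same comparison can be put to the breaking bonds at the two carbons: H3-C3 and C4-Cl2 are about equally far along at the transition state.

That covers one place only, and the question about the hydrogen was about the whole path. For the transfer of H3, along the path H3-C3 and O5-H3 change together. On the number of stages, along the path the bonds change in one stage.

What remains is the product side. The things to look at there are whether the former H3 now belongs to O5, what is left between H3 and C3, and where Cl2 stands relative to C4. On that side, at 76% of the stretch of the path in which the bonds change the electronic energy at B3LYP-D3(BJ)/ma-def2-SVP (with p functions on hydrogen) in a conductor-like polarizable continuum model of acetonitrile is 18.3 kcal/mol below the complex of the two partners, with O5-H3 at 0.98 Å (bond order 0.76), H3-C3 at 1.89 Å (0.08), C4-Cl2 at 2.64 Å (0.07).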